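The question is how high the barrier of `CC(C)(C)[C:9]#[N+:2][CH2-:4].C1CC1[C:8]#[CH:5]>>CC(C)(C)[C:9]1=[N:2][CH2:4][CH:5]=[C:8]1C1CC1` stands, given that one saddle point can be quoted as several different numbers. Two bonds form, C9-C8 and C4-C5, and the drawing shows none that breaks. C8-C5, drawn triple in `[CH:5]#[C:8]C1CC1`, is drawn double in `CC(C)(C)[C:9]1=[N:2][CH2:4][CH:5]=[C:8]1C1CC1`, and C9-N2 likewise goes from triple to double. C9 and C4 are the two ends of the three-atom unit C9, N2, C4, while C8 and C5 are the two carbons of the alkyne. In `[CH2-:4][N+:2]#[C:9]C(C)(C)C` the formal charges stand on N2, positive, and on C4, negative. C9 carries the tert-butyl group and C8 the cyclopropyl group, and both groups stay in place. The product holds a five-membered ring with one nitrogen and carries no formal charges. The step drawn here, read from left to right, is a 1,3-dipolar cycloaddition of a nitrile ylide to an alkyne.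

Three things are open. From which starting point is the climb counted? How far apart do the possible starting points lie? What does each method give on the same geometries?

For the answer, read every energy as electronic energy at ωB97M-V/def2-TZVP on geometries from B3LYP-D3(BJ)/def2-SVP in the gas phase unless the sentence names something else, and every barrier as measured from the separated molecules. On that convention the step faces a barrier of 8.2 kcal/mol in electronic energy above the separated molecules at ωB97M-V/def2-TZVP//B3LYP-D3(BJ)/def2-SVP in the gas phase. A second zero exists: the complex that the two partners form. From that second zero, the same saddle point carries a barrier of 13.4 kcal/mol in electronic energy above the complex of the two partners at ωB97M-V/def2-TZVP//B3LYP-D3(BJ)/def2-SVP in the gas phase. How far apart do the two zeros lie for the method behind the geometries? Counted from the complex of the two partners the barrier in electronic energy at B3LYP-D3(BJ)/def2-SVP in the gas phase is 6.3 kcal/mol higher than counted from the separated molecules. One caution: in a basis of this size each partner borrows the other's basis functions once the two are close, which lowers the complex and the transition state by a few kcal/mol against the separated molecules (basis-set superposition).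

What does each method give on unchanged structures? On the geometries optimised at B3LYP-D3(BJ)/def2-SVP, the saddle point's and those of the minima on both sides, the barrier in electronic energy above the separated molecules in the gas phase comes to 5.8 kcal/mol at B3LYP-D3(BJ)/def2-SVP, 9.3 kcal/mol at M06-2X/def2-TZVP, 6.2 kcal/mol at PBE0-D3(BJ)/def2-TZVP, 8.4 kcal/mol at ωB97X-D/6-311+G(d,p) and 8.2 kcal/mol at ωB97M-V/def2-TZVP. How far does each shift stand from the method behind the geometries? Set against B3LYP-D3(BJ)/def2-SVP, M06-2X/def2-TZVP//B3LYP-D3(BJ)/def2-SVP raises the barrier, counted from the separated molecules, by 3.5 kcal/mol, both in electronic energy in the gas phase. Next, set against B3LYP-D3(BJ)/def2-SVP, ωB97X-D/6-311+G(d,p)//B3LYP-D3(BJ)/def2-SVP raises the barrier, counted from the separated molecules, by 2.6 kcal/mol, both in electronic energy in the gas phase. Finally, set against B3LYP-D3(BJ)/def2-SVP, PBE0-D3(BJ)/def2-TZVP//B3LYP-D3(BJ)/def2-SVP moves the barrier, counted from the separated molecules, by 0.4 kcal/mol, which counts as about the same, both in electronic energy in the gas phase.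

Last comes the end of the path, the neutral ring. The step has a -89.3 kcal/mol reaction energy in electronic energy between the minima at the two ends of the path at ωB97M-V/def2-TZVP//B3LYP-D3(BJ)/def2-SVP in the gas phase. The path closes with a -84.7 kcal/mol reaction energy in electronic energy between the minima at the two ends of the path at B3LYP-D3(BJ)/def2-SVP in the gas phase.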